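The drawing puts an ester carbon right next to a carbon carrying two hydroxyl groups: `C[O:7][C:1](=O)[CH:4](O)[OH:9]>>C[O:7][C@@H:4](O)[C:1](=O)[OH:9]`. In this step two carbon-oxygen bonds form and two carbon-oxygen bonds break; the steps of its class, steps that start from one molecule, taken from two public data sets and computed anew, all share this pattern of bonds between the same elements. Membership goes by the changing bonds and by which of them share an atom, not by what else the molecule bears; the largest member has 9 non-hydrogen atoms.

The starting molecule is a methyl ester. C1 is the ester carbon: it carries a carbonyl oxygen and the methoxy oxygen O7, and it is bonded to C4. O7 carries the methyl group. C4 carries one hydrogen and two hydroxyl groups, and O9 is the oxygen of one of those hydroxyl groups. The step swaps two oxygens between the neighbouring carbons. On one side C1-O7 breaks and C4-O7 forms. On the other side C4-O9 breaks and C1-O9 forms. At the saddle point the reacting atoms C1, O7, C4 and O9 form a ring of four atoms. The product is new in two places: C1 is now a carboxylic acid carbon with O9 as its hydroxyl oxygen, and C4 now bears a methoxy group through O7, beside its hydrogen and its remaining hydroxyl group. With four different groups on it, C4 in the product is a stereocentre, drawn as one hand.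

Both barriers are electronic energies in the gas phase, counted from the minimum at the reactant end of the path, on geometries from B3LYP-D3(BJ)/def2-SVP. The barrier of this step: 76.0 kcal/mol at M06-2X/def2-TZVP; 73.2 kcal/mol at ωB97M-V/def2-TZVP; the move, -2.8 kcal/mol. Its class, 127 steps computed alike, has a median of -5.4 kcal/mol for that change, with eight of ten from -6.3 kcal/mol to -3.8 kcal/mol: this step lies over the upper end of that span. What carries over to a next step computed alike is the barrier at M06-2X/def2-TZVP plus the class's median, with an allowance of 1.6 kcal/mol, as an estimate of the barrier at ωB97M-V/def2-TZVP: the sum lay that near in eight of ten or more of the steps counted. With nothing added this step's barrier at M06-2X/def2-TZVP lies 2.8 kcal/mol from the one at ωB97M-V/def2-TZVP; the class's median brings it to 70.6 kcal/mol, which is 2.6 kcal/mol off: outside the allowance. This step is itself among the 127 steps counted.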